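The groups at the reacting atoms can be read straight off the drawing: `COCc1cccc([C:6]#[N+:1][S-:2])c1.Br[C:8]#[CH:5]>>COCc1cccc(-[c:6]2[n:1][s:2][cH:5][c:8]2Br)c1`. The step drawn here, read from left to right, is a 1,3-dipolar cycloaddition of a nitrile sulfide to an alkyne. The left side holds two molecules. In the nitrile sulfide `COCc1cccc([C:6]#[N+:1][S-:2])c1`, a benzene ring is attached directly to C6, and a methoxymethyl group stands on that ring, meta to the ring carbon that bears C6. C6 is triple-bonded to N1, which carries a formal plus charge, and N1 is bonded to S2, which carries a formal minus charge and has no further substituent. C6 and S2 are the two ends of this three-atom unit, with N1 in the middle. The alkyne `[CH:5]#[C:8]Br` is a terminal one: bromine sits on C8, hydrogen sits on C5, and the triple bond C8-C5 lies between them. The right side is one molecule, `COCc1cccc(-[c:6]2[n:1][s:2][cH:5][c:8]2Br)c1`, an isothiazole: a five-membered ring of three carbons, one nitrogen and one sulfur. This product carries no formal charge. Two bonds form, C6-C8 and S2-C5. In the product, C6-N1 and C8-C5 are ring bonds, and the triple bonds drawn between those atoms on the left are gone. The new bonds place the bromine on the ring carbon next to the aryl-bearing C6, and the hydrogen on the ring carbon next to S2. By reaction energy is meant the difference between the separate, relaxed molecules of the two sides; one set of geometries, optimised at B3LYP-D3(BJ)/def2-SVP, serves both levels; electronic energies in the gas phase are used throughout. At B3LYP-D3(BJ)/def2-SVP this step's reaction energy is -83.6 kcal/mol; at ωB97M-V/def2-TZVP it is -90.4 kcal/mol; that is a shift of -6.8 kcal/mol. Within the class, over 396 counted steps, shifts run from -8.3 kcal/mol to -4.7 kcal/mol in eight cases of ten, with a median of -6.5 kcal/mol; this step, one of those counted, lies inside that span. As to a further step of the class, take 6.5 kcal/mol off its reaction energy at B3LYP-D3(BJ)/def2-SVP to estimate the one at ωB97M-V/def2-TZVP; 1.8 kcal/mol is the margin, that span's farthest reach from its median; such a margin covers the move from one level to the other and says nothing of the error left at the second. For this step the rule yields -83.6 kcal/mol less 6.5 kcal/mol, that is -90.1 kcal/mol, against -90.4 kcal/mol at ωB97M-V/def2-TZVP, a gap of 0.3 kcal/mol, inside the margin.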